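Which nitrogen of an azide ends up on which carbon of a vinyl group when the two close a ring?

The starting molecules are `Clc1cccc([N:3]=[N+:7]=[N-:5])c1` and `CC(=O)O[CH:8]=[CH2:2]`. In the azide, the chain of three nitrogens runs from N3, which carries the chlorophenyl ring, through the central N7, to the terminal N5. In the ester, C8 carries the acetate oxygen and one hydrogen, while C2 is a bare methylene end. The two ends of the nitrogen chain are unlike each other, and so are the two ends of the carbon-carbon double bond. Each nitrogen end can meet either carbon.

That gives a fork with two branches. On one branch, `Clc1cccc([N:3]=[N+:7]=[N-:5])c1.CC(=O)O[CH:8]=[CH2:2]>>CC(=O)O[C@H:8]1[N:3](c2cccc(Cl)c2)[N:7]=[N:5][CH2:2]1`, N3-C8 forms and N5-C2 forms: the carbon with the acetate goes to the nitrogen with the ring. This is the substituted carbon at substituted nitrogen path. On the other branch, `Clc1cccc([N:3]=[N+:7]=[N-:5])c1.CC(=O)O[CH:8]=[CH2:2]>>CC(=O)O[C@@H:8]1[N:5]=[N:7][N:3](c2cccc(Cl)c2)[CH2:2]1`, N3-C2 forms and N5-C8 forms, and the carbon with the acetate goes to the terminal nitrogen. This is the substituted carbon at terminal nitrogen path.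

What do the branches share? Both close a five-membered ring out of the same five atoms, N3, N7, N5, C2 and C8. In both, C8-C2 drops to a single bond and N3-N7 drops to a single bond. They differ in the neighbours: in one product N3 is bonded to the acetate carbon C8, and in the other N3 is bonded to the methylene carbon C2, with N5 on C8.

Three things stay open. How do the forming bonds stand at each transition state? How high is each barrier? And what differs in the charges on the reacting atoms?

Begin with the saddle points. In both, the reacting atoms form a ring of five atoms. By bond order is meant the Wiberg bond order in the IAO basis, by charge the IAO charge, at B3LYP-D3(BJ)/def2-SVP. Where along its path does each one stand? The transition state is early in both paths. Then the two forming bonds, taken against each other at one saddle point and then at the other. N3-C8 at the transition state of the substituted carbon at substituted nitrogen path, 2.20 Å, is longer than N5-C2, 2.06 Å. On the other path, N3-C2 at the transition state of the substituted carbon at terminal nitrogen path, 2.12 Å, and N5-C8, 2.13 Å, are about the same.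

With the geometries in hand, how high is each barrier? Unless something else is named, barriers are counted from the separated molecules and given in electronic energy, in the gas phase, at ωB97M-V/def2-TZVP//B3LYP-D3(BJ)/def2-SVP. Both paths start from the same two molecules. In the calculation, going from the substituted carbon at terminal nitrogen path to the substituted carbon at substituted nitrogen path lowers the barrier in electronic energy above the separated molecules at ωB97M-V/def2-TZVP//B3LYP-D3(BJ)/def2-SVP in the gas phase by 4.8 kcal/mol, from 21.6 kcal/mol to 16.8 kcal/mol. On that gap, the substituted carbon at substituted nitrogen path is favoured over the substituted carbon at terminal nitrogen path, of the paths computed. A second pair of barriers comes with the geometries: the barrier in electronic energy above the separated molecules at B3LYP-D3(BJ)/def2-SVP in the gas phase on the substituted carbon at terminal nitrogen path, 15.5 kcal/mol, is higher than that on the substituted carbon at substituted nitrogen path, 10.4 kcal/mol. What of the two five-membered rings at the end of each path? The reaction energy in electronic energy between the separate, relaxed molecules of the two sides at ωB97M-V/def2-TZVP//B3LYP-D3(BJ)/def2-SVP in the gas phase on the substituted carbon at terminal nitrogen path, -31.0 kcal/mol, is higher than that on the substituted carbon at substituted nitrogen path, -34.8 kcal/mol.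

Last come the charges at the two saddle points. On the two carbons, one saddle point has C8 with a charge of 0.08 e at the transition state of the substituted carbon at substituted nitrogen path beside C2 with a charge of -0.31 e, and the other has C8 with a charge of 0.04 e at the transition state of the substituted carbon at terminal nitrogen path beside C2 with a charge of -0.27 e. At the terminal nitrogen, the charge on N5 at the transition state of the substituted carbon at terminal nitrogen path, -0.16 e, is more negative than that at the transition state of the substituted carbon at substituted nitrogen path, -0.13 e. At the nitrogen carrying the ring, the charge on N3 at the transition state of the substituted carbon at terminal nitrogen path, -0.16 e, is more positive than that at the transition state of the substituted carbon at substituted nitrogen path, -0.21 e. Does the charge on N3 at the transition state go along with the barrier here?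

In this pair the lower barrier in electronic energy above the separated molecules at ωB97M-V/def2-TZVP//B3LYP-D3(BJ)/def2-SVP in the gas phase goes with the more negative charge on N3 at the transition state.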